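In `c1ccc([C:3]#[N+:4][CH2-:8])cc1.C[C:5]#[CH:2]>>C[C:5]1=[CH:2][CH2:8][N:4]=[C:3]1c1ccccc1`, a phenyl ring sits on C3 and a methyl group on C5, while C2 bears one hydrogen and C8 is a methylene end with two. The step drawn here, read from left to right, is a 1,3-dipolar cycloaddition of a nitrile ylide to an alkyne.

What does each reactant bring? The nitrile ylide `[CH2-:8][N+:4]#[C:3]c1ccccc1` is a chain of three heavy atoms, C3, N4 and C8, with a triple bond between C3 and N4, a formal positive charge on N4 and a formal negative charge on C8. The alkyne `[CH:2]#[C:5]C` has its triple bond between C5 and C2, with C2 at the chain's end.

Which bonds change? Two bonds form. C3-C5 joins the phenyl-bearing carbon to the methyl-bearing carbon, and C8-C2 joins the methylene end to the terminal alkyne carbon. C5-C2, drawn triple in the alkyne, is drawn double in the product.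

What is the product? In `C[C:5]1=[CH:2][CH2:8][N:4]=[C:3]1c1ccccc1`, C3, C5, C2, C8 and N4 make up a five-membered ring with one nitrogen, and a double bond is drawn between N4 and C3.

No structure was relaxed in a solvent model: each such model acts on the gas-phase geometries as they are; barriers are told in electronic energy, at B3LYP-D3(BJ)/def2-SVP; each barrier stands above the separated molecules. For this step the calculation gives a barrier of 7.2 kcal/mol in the gas phase and of 9.0 kcal/mol in a conductor-like polarizable continuum model of acetonitrile: the change of medium shifts the barrier by +1.8 kcal/mol. Taking the 305 counted steps of the class together, eight of ten shifts lie from +1.1 kcal/mol to +2.6 kcal/mol, around a median of +1.8 kcal/mol; this step, itself counted, lies within that span. Should a further step of the class come up, the barrier in the conductor-like model of acetonitrile is estimated as the one in the gas phase plus 1.8 kcal/mol, the margin being 0.8 kcal/mol (so far does the span reach from its median); such a margin leaves the continuum model's own error aside. Put to this step, the rule gives 7.2 kcal/mol plus 1.8 kcal/mol, or 9.0 kcal/mol: to the tenth the barrier computed in the conductor-like model of acetonitrile; had nothing been added, 1.8 kcal/mol would lie between the two.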